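Two new carbon-carbon bonds have to be made in `C[c:6]1[n:10][n:5][cH:11][n:8][n:7]1.CO[C:3]#[CH:4]>>CO[C:3]1=[CH:4][C@:6]2(C)[N:10]=[N:5][C@H:11]1[N:8]=[N:7]2`: C6-C4 and C11-C3, and no bond between two atoms is lost outright. The step drawn here, read from left to right, is a Diels-Alder reaction of an azine with an alkyne. The azine, `C[c:6]1[n:10][n:5][cH:11][n:8][n:7]1`, is a tetrazine: a six-membered ring of four nitrogen atoms, N5, N7, N8 and N10, and two carbon atoms, C6 and C11. C6 bears a methyl group and C11 bears a hydrogen. The alkyne, `[CH:4]#[C:3]OC`, is methoxyacetylene, with the methoxy group on C3 and a hydrogen on C4 at the two ends of the triple bond. Of the two possible pairings, the drawing joins C3, the carbon with the methoxy group, to the ring carbon with the hydrogen, and C4 to the ring carbon with the methyl group. The product, `CO[C:3]1=[CH:4][C@:6]2(C)[N:10]=[N:5][C@H:11]1[N:8]=[N:7]2`, is a bridged bicycle with C6 and C11 as bridgeheads and C4 and C3 as a two-carbon bridge between them. C4-C3 drops to a double bond. In the former azine ring, C6-N7, C6-N10, N5-C11 and N8-C11 drop to single bonds, while N7-N8 and N10-N5 rise to double bonds. Both bridgeheads are drawn as stereocentres. Neither side carries a formal charge. For both reaction energies the reactant side's energy is taken off the product side's: a difference between the separate, relaxed molecules of the two sides; in this class two molecules become one; everything here is at B3LYP-D3(BJ)/def2-SVP in the gas phase, the geometries and harmonic frequencies too. A correction of +3.8 kcal/mol leads from this step's reaction energy of -48.0 kcal/mol in electronic energy to -44.2 kcal/mol with zero-point energy. Joining two molecules into one turns part of their free motion into vibrations; each vibration holds zero-point energy even at absolute zero, and the product side carries more of that energy: the surplus is the correction. Leaving the class aside and counting all 30,156 computed steps in which two molecules become one, none larger than 28 non-hydrogen atoms, the middle one of the corrections is +4.5 kcal/mol; four in five stay between +3.4 kcal/mol and +5.6 kcal/mol; a step of an unknown class can go by the rule by the count of molecules: add 4.5 kcal/mol to its electronic reaction energy, with a margin of 1.1 kcal/mol. That margin comes from the classes counted, most of them cycloadditions, and holds less often outside them. Within the class, over 182 counted steps, the correction has its median at +3.5 kcal/mol; +3.0 kcal/mol to +3.9 kcal/mol holds four of five; this step lies inside that range. The class's own rule puts the reaction energy with zero-point energy of a further step of the class at its electronic reaction energy plus 3.5 kcal/mol, margin 0.5 kcal/mol, that range's farthest reach from its median, which covers at least four in five of the counted steps; the margins told here describe the correction's spread, not the reaction energy's accuracy. Worked on this step, the rule by the count of molecules gives -43.5 kcal/mol; the calculation has -44.2 kcal/mol; the two lie 0.7 kcal/mol apart, inside the count's margin of 1.1 kcal/mol. By the class's rule the estimate is -48.0 kcal/mol plus 3.5 kcal/mol, or -44.5 kcal/mol: a gap of 0.3 kcal/mol to the computed -44.2 kcal/mol, inside that rule's margin of 0.5 kcal/mol; here the class's rule comes nearer.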